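I start with the ring of the reacting atoms at the saddle point, five atoms, and I read it off the reaction as drawn: `CC(=O)[CH:9]=[N+:7]=[N-:2].Fc1ccccc1C[C:8]#[CH:1]>>CC(=O)[C@@H:9]1[N:7]=[N:2][C:8](Cc2ccccc2F)=[CH:1]1`. The ring runs C9, N7, N2, C8, C1 and back to C9. C9 carries the acetyl group and one hydrogen. N2 is the end nitrogen of the chain C9, N7, N2. C1 and C8 are the two alkyne carbons. C1 carries a hydrogen, and C8 carries the methylene group that leads to the fluorinated benzene ring.

Two bonds form: C9-C1 and N2-C8. C9-N7 drops to a single bond. C1-C8 is drawn triple on the left and double on the right. C9 stays bonded to N7 and is now bonded to C1 as well, so the product is a ring.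

The step drawn here, read from left to right, is a 1,3-dipolar cycloaddition of a diazo compound to an alkyne.

I have the step. Now I want its height. I work with one set of structures: the saddle point and the minima on both sides were optimised at B3LYP-D3(BJ)/def2-SVP. Every other level here is a single point on those structures. Two questions stand open. What barrier does each level give? How far does each number lie from the one at the geometry's own level?

Here the level is B3LYP-D3(BJ)/def2-SVP in the gas phase, energies are told in electronic energy and a barrier is measured from the complex of the two partners, save where something else is named. The calculation starts me off with a barrier of 21.5 kcal/mol at B3LYP-D3(BJ)/def2-SVP in the gas phase, in electronic energy, above the complex of the two partners. I keep the structures and take the next single point, which brings a barrier of 21.0 kcal/mol at PBE0-D3(BJ)/def2-TZVP//B3LYP-D3(BJ)/def2-SVP in the gas phase, in electronic energy, above the complex of the two partners. The remaining single point brings a barrier of 25.9 kcal/mol at ωB97X-D/def2-TZVP//B3LYP-D3(BJ)/def2-SVP in the gas phase, in electronic energy, above the complex of the two partners.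

Now the product end of the path. I keep the same order. The geometry's own level has a reaction energy of -41.2 kcal/mol at B3LYP-D3(BJ)/def2-SVP in the gas phase, in electronic energy, between the minima at the two ends of the path. Next stands a reaction energy of -46.9 kcal/mol at PBE0-D3(BJ)/def2-TZVP//B3LYP-D3(BJ)/def2-SVP in the gas phase, in electronic energy, between the minima at the two ends of the path. Then comes a reaction energy of -42.9 kcal/mol at ωB97X-D/def2-TZVP//B3LYP-D3(BJ)/def2-SVP in the gas phase, in electronic energy, between the minima at the two ends of the path.

That leaves my second question. I set each single point beside the geometry's own level, again in the same order.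

In electronic energy in the gas phase, the change from B3LYP-D3(BJ)/def2-SVP to PBE0-D3(BJ)/def2-TZVP//B3LYP-D3(BJ)/def2-SVP moves the barrier, counted from the complex of the two partners, by 0.5 kcal/mol: the two values count as about the same. Then the other single point: in electronic energy in the gas phase, the change from B3LYP-D3(BJ)/def2-SVP to ωB97X-D/def2-TZVP//B3LYP-D3(BJ)/def2-SVP raises the barrier, counted from the complex of the two partners, by 4.4 kcal/mol.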